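`C[C@H:1]1[O:2][C:9](=O)[CH2:8][CH:7]=[C:5]1c1cccc([N+](=O)[O-])c1`

The bonds C8-C9 and C1-O2 have to break, and in the same step C8-C7 rises to a double bond, C5-C1 rises to a double bond, O2-C9 rises to a double bond and C7-C5 drops to a single bond: `C[C@H:1]1[O:2][C:9](=O)[CH2:8][CH:7]=[C:5]1c1cccc([N+](=O)[O-])c1>>C/[CH:1]=[C:5](/c1cccc([N+](=O)[O-])c1)[CH:7]=[CH2:8].O=[C:9]=[O:2]`. The reactant, `C[C@H:1]1[O:2][C:9](=O)[CH2:8][CH:7]=[C:5]1c1cccc([N+](=O)[O-])c1`, contains a six-membered ring of five carbon atoms and one oxygen atom, and an ester group is part of that ring. O2 is the ester oxygen, bonded to the carbonyl carbon C9 on one side and to C1 on the other. C1 is the one stereocentre of the molecule; it carries a methyl group and a hydrogen atom, and its remaining ring neighbour is C5. C5 and C7 are the two carbon atoms of the ring double bond. C5 bears a phenyl ring with a nitro group in the meta position, and C7 bears one hydrogen atom. C8 is a methylene group that links C7 to C9.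

The ring opens into two molecules. C9 leaves with O2 and with its carbonyl oxygen as carbon dioxide, `O=C=O`. The other product is the open-chain diene `[CH2:8]=[CH:7]/[C:5](=[CH:1]\C)c1cccc([N+](=O)[O-])c1`, whose four-carbon backbone runs C1, C5, C7, C8. In the diene, C1 is no longer a stereocentre. It stands at one end of the backbone and keeps its methyl group and its hydrogen atom. The nitrophenyl ring stays on C5, an inner carbon of the diene, and C7, the other inner carbon, keeps its hydrogen atom. C8 forms the other end of the backbone as a methylene end, with its two hydrogen atoms in place.

For this reaction's class there is a card, counted over 53 reactions that we computed ourselves; as drawn, each is a retro-hetero-Diels-Alder loss of carbon dioxide from a 3,6-dihydro-2-pyranone to a diene, and each has a path that joins its two ends; all of them are computed here along the path that forms the new stereogenic double bond in the (E) form, and start from a 3,6-dihydro-2-pyranone with groups at position 6 and on the double bond. A barrier counts from the minimum at the reactant end of the path; all energies are electronic, at ωB97M-V/def2-TZVP//B3LYP-D3(BJ)/def2-SVP in the gas phase. Eight of ten barriers of the card lie between 36.3 kcal/mol and 50.2 kcal/mol; the median is 40.6 kcal/mol. The card's test on itself: each member is left out in turn and given the median of the others; the mean absolute error is 4.9 kcal/mol, and 21% of the estimates lie within two kcal/mol. Made without this reaction, the estimate is 40.5 kcal/mol. The barrier from the calculation itself is 50.3 kcal/mol. This barrier lies at the upper edge of the span in which eight of ten of the card's barriers lie. The estimate came out 9.8 kcal/mol too low, a miss larger than the card's mean error of 4.9 kcal/mol. At the saddle point, C8-C9: between 1.69 Å and 1.81 Å in eight of ten of the card's reactions, 1.74 Å by the card's estimate, 1.81 Å in the calculation; C1-O2: between 2.20 Å and 2.26 Å in eight of ten of the card's reactions, 2.24 Å by the card's estimate, 2.19 Å in the calculation. The saddle point is central, judged by how far the bond changes have come.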